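`COC/[CH:4]=[CH:6]/[CH:7]=[CH2:2].c1coc([CH:8]=[O:3])n1`

The only difference between the two reactions is the group on C4 of the diene: methoxymethyl in one, 2-furyl in the other. The aldehyde partner `O=Cc1ncco1` stays as it is. The methoxymethyl member as drawn: `COC/[CH:4]=[CH:6]/[CH:7]=[CH2:2].c1coc([CH:8]=[O:3])n1>>COC[C@H:4]1[CH:6]=[CH:7][CH2:2][C@@H:8](c2ncco2)[O:3]1`. The 2-furyl member swaps in the diene `C=C/C=C/c1ccco1`, with its reacting atoms labelled alike.

Two bonds form in the step, C2-C8 and C4-O3, and the product holds a ring of six atoms: C4, C6, C7, C2, C8 and O3. C6-C4 and C2-C7 drop to a single bond, C7-C6 rises to a double bond, and C8-O3 drops to a single bond. So the varied group sits directly on an atom that gains a bond, and C2, at the opposite end of the diene, is a methylene end.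

What does the swap do to the barrier? What happens at C4-O3, the bond on the changed carbon, and what happens at C2-C8?

A note for later: what follows is electronic energy at ωB97M-V/def2-TZVP on geometries from B3LYP-D3(BJ)/def2-SVP in the gas phase, with each barrier counted from the separated molecules, wherever nothing else is named. Now the barrier. Going from the 2-furyl member to the methoxymethyl member lowers the barrier in electronic energy above the separated molecules at ωB97M-V/def2-TZVP//B3LYP-D3(BJ)/def2-SVP in the gas phase by 2.9 kcal/mol, from 20.5 kcal/mol to 17.6 kcal/mol.

On to the two transition states, each with the reacting atoms in a ring of six atoms, endo. A second note: the charges are IAO charges and the bond orders are of Wiberg's kind, in the IAO basis, at B3LYP-D3(BJ)/def2-SVP.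

The group stands on C4. The bond to ask about next is C4-O3. How long is it in each member? C4-O3 at the transition state of the methoxymethyl member, 2.03 Å, is shorter than that bond at the transition state of the 2-furyl member, 2.16 Å.

Then the bond at the methylene end. C2-C8 at the transition state of the methoxymethyl member, 2.04 Å, is longer than that bond at the transition state of the 2-furyl member, 1.91 Å. Which of its two bonds has come further in the 2-furyl member? At the transition state of the 2-furyl member, C2-C8 is further along than C4-O3. And where does the saddle point sit on the path? The transition state is central in both members.

Next, the charges on the atoms of the bond at the changed carbon. The charge on C4 at the transition state of the 2-furyl member, -0.02 e, is more negative than that at the transition state of the methoxymethyl member, 0.01 e, and the charge on O3 at the transition state of the 2-furyl member, -0.49 e, is more negative than that at the transition state of the methoxymethyl member, -0.46 e. For the atoms at the methylene end of the ring, the two members are about the same in the charge on C2 and the charge on C8, all at the transition state.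

Where does each step end? The reaction energy in electronic energy between the separate, relaxed molecules of the two sides at ωB97M-V/def2-TZVP//B3LYP-D3(BJ)/def2-SVP in the gas phase for the 2-furyl member, -23.4 kcal/mol, is higher than that for the methoxymethyl member, -29.3 kcal/mol.

Does the C4-O3 distance at the transition state go along with the barrier here?

In this pair the lower barrier in electronic energy above the separated molecules at ωB97M-V/def2-TZVP//B3LYP-D3(BJ)/def2-SVP in the gas phase goes with the shorter C4-O3 distance at the transition state.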